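As drawn, the reactant end of the path holds two molecules with no bond between them. In `C=C/[CH:4]=[N+:3](/C)[CH2-:5]`, C4 is joined to N3 by a double bond and bears a vinyl group, N3 bears a methyl group and the plus sign, and C5 is a methylene end with the minus sign. In `N#CC[CH:6]=[CH2:8]`, a double bond joins C6 and C8, C6 bears a cyanomethyl group, and C8 is a methylene end.

As drawn, from left to right, this step is a 1,3-dipolar cycloaddition of an azomethine ylide to an alkene.

The labels show what the step has to do. C4-C6 forms, and C5-C8 forms as well. These two new bonds close a ring of five atoms: C4, N3, C5, C8 and C6. C4-N3 drops to a single bond, and C6-C8 drops to a single bond. The product as drawn, `C=C[C@@H:4]1[C@@H:6](CC#N)[CH2:8][CH2:5][N:3]1C`, carries the vinyl group on C4, the cyanomethyl group on C6 and the methyl group on N3. The path followed here runs through the endo transition state, in which the reacting atoms form a ring of five.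

Several matters remain open. How high is the barrier, and where along the path does the transition state lie? Do the two new bonds change together or one after the other? How many stages does the path have?

Answering these takes energies and bond orders. What follows is electronic energy at B3LYP-D3(BJ)/def2-SVP in the gas phase wherever nothing else is named, with each barrier counted from the complex of the two partners. Charges are IAO charges and bond orders are Wiberg bond orders in the IAO basis.

The pairs of atoms to watch along the path are C4 with C6 and C5 with C8, the partners in the two new bonds. 25% into the stretch of the path in which the bonds change, the electronic energy at B3LYP-D3(BJ)/def2-SVP in the gas phase stands at 4.3 kcal/mol above the complex of the two partners; C4-C6 is 2.67 Å long (bond order 0.14), C5-C8 is 2.45 Å long (0.22).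

The next place to look is the top of the climb, the saddle point itself. The transition state lies at 36% of the stretch of the path in which the bonds change. The climb comes out as a 5.2 kcal/mol barrier in electronic energy above the complex of the two partners at B3LYP-D3(BJ)/def2-SVP in the gas phase, set beside a 6.3 kcal/mol barrier in electronic energy above the complex of the two partners at ωB97M-V/def2-TZVP//B3LYP-D3(BJ)/def2-SVP in the gas phase. Judged by how far the bond changes have come, the transition state is early.

For the two new bonds, the thing to read is where each one stands in its own change. C4-C6 reaches half of its change at 58% of the stretch of the path in which the bonds change, and C5-C8 reaches half of its change at 46% of that stretch. As for the stages, the path has a single stage.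

Next, the same two pairs of atoms come up again, on the stretch of the path beyond the transition state. 98% into the stretch of the path in which the bonds change, the electronic energy at B3LYP-D3(BJ)/def2-SVP in the gas phase stands at 37.6 kcal/mol below the complex of the two partners; C4-C6 is 1.73 Å long (bond order 0.89), C5-C8 is 1.58 Å long (0.97). At 98% of that stretch the path is not yet at its end: the energy there lies 15.6 kcal/mol above the minimum at the product end of the path. The calculation gives a reaction energy of -53.2 kcal/mol in electronic energy between the minima at the two ends of the path at B3LYP-D3(BJ)/def2-SVP in the gas phase. For steps of this kind the more reliable ωB97M-V/def2-TZVP puts the reaction energy about 9 kcal/mol lower than B3LYP-D3(BJ)/def2-SVP does, which would make it about -62 kcal/mol for this step.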